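Question: for the step `CCC[C:1]#[N+:5][S-:9].C[C:8](C)=[CH2:7]>>CCC[C:1]1=[N:5][S:9][CH2:7][C:8]1(C)C`, what does "the barrier" amount to, and how does that number stand when the same saddle point is taken at other levels of theory?

Two bonds form, C1-C8 and S9-C7. C8-C7 drops to a single bond. C1-N5 is drawn triple on the left and double on the right. No bond is drawn as broken outright: each pair of atoms joined on the left stays joined on the right.

The left molecule is a chain of three reacting atoms: C1 carries the propyl group, N5 has a formal positive charge and S9 a formal negative charge. The alkene has both its methyl groups on C8, and C7 is its methylene end. So S9 takes the methylene end, and C1 takes the carbon with the two methyl groups. The product `CCCC1=NSCC1(C)C` has a ring of five atoms and carries no formal charges.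

The step drawn here, read from left to right, is a 1,3-dipolar cycloaddition of a nitrile sulfide to an alkene.

How high does the saddle point stand above the two starting molecules? And does that figure move when the energy is taken at another level on the same geometries?

First the convention: barriers are counted from the separated molecules; unless something else is named they are given in electronic energy, in the gas phase, at ωB97M-V/def2-TZVP//B3LYP-D3(BJ)/def2-SVP. For this saddle point the calculation finds a 13.6 kcal/mol barrier in electronic energy above the separated molecules at ωB97M-V/def2-TZVP//B3LYP-D3(BJ)/def2-SVP in the gas phase.

Now the same structures at each level on hand. Side by side, on the geometries optimised at B3LYP-D3(BJ)/def2-SVP, the saddle point's and those of the minima on both sides, the barrier in electronic energy above the separated molecules in the gas phase comes to 8.7 kcal/mol at B3LYP-D3(BJ)/def2-SVP, 8.8 kcal/mol at B3LYP-D3(BJ)/6-31G(d), 13.5 kcal/mol at M06-2X/6-311+G(d,p) and 13.6 kcal/mol at ωB97M-V/def2-TZVP.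

Two of these figures can be read directly against the level of the geometries. For the first comparison, going from B3LYP-D3(BJ)/def2-SVP to B3LYP-D3(BJ)/6-31G(d)//B3LYP-D3(BJ)/def2-SVP, in electronic energy in the gas phase, moves the barrier, counted from the separated molecules, by 0.2 kcal/mol, which counts as about the same. For the second, going from B3LYP-D3(BJ)/def2-SVP to M06-2X/6-311+G(d,p)//B3LYP-D3(BJ)/def2-SVP, in electronic energy in the gas phase, raises the barrier, counted from the separated molecules, by 4.8 kcal/mol.

Where does the step lead?

The step shows a -42.9 kcal/mol reaction energy in electronic energy between the minima at the two ends of the path at ωB97M-V/def2-TZVP//B3LYP-D3(BJ)/def2-SVP in the gas phase.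

The path shows a -34.0 kcal/mol reaction energy in electronic energy between the minima at the two ends of the path at B3LYP-D3(BJ)/def2-SVP in the gas phase.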